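`C[S@:5](=[O:4])[CH2:7][CH2:1]C(=O)c1ccccc1>>C[S:5][OH:4].O=C(c1ccccc1)[CH:1]=[CH2:7]`

`C[S@:5](=[O:4])[CH2:7][CH2:1]C(F)(F)F>>C[S:5][OH:4].FC(F)(F)[CH:1]=[CH2:7]`

One class holds both reactions shown: taken from left to right as drawn, either one is a sulfoxide syn elimination.

The single change between the two structures is one substituent on C1: a benzoyl group in the 3-oxo-3-phenylpropyl member, a trifluoromethyl group in the 3,3,3-trifluoropropyl member. On the left-hand side of each reaction stands one molecule, a methyl sulfoxide: S5 carries a methyl group, O4 and the methylene carbon C7, and C7 is bonded to C1, which bears H1. On the right-hand side stand two molecules. One, the same for both members, is methanesulfenic acid, in which S5 carries the methyl group and O4, and O4 carries the former H1. The other is a terminal alkene with C1 and C7 as its double-bonded carbons. In both reactions H1-O4 forms, while H1-C1 breaks and C7-S5 breaks; C1-C7 rises to a double bond and S5-O4 drops to a single bond. The changed substituent stands on C1 on each side. On the left-hand side C1 is an atom whose bonds change, with C7 between it and S5; on the right-hand side the substituent stands on the alkene carbon C1, next to the methylene end C7.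

One definition serves both members: right-hand side less left-hand side, taken between the separate, relaxed molecules of the two sides; lower means further towards the negative; at 1.0 kcal/mol or less apart, two reaction energies are too close to call; neither the kind of energy nor the level changes: each number is an electronic reaction energy at B3LYP-D3(BJ)/def2-SVP; the four numbers rest on the structures optimised in the gas phase.

The reaction energies in the gas phase are 13.9 kcal/mol (the 3-oxo-3-phenylpropyl member) and 14.9 kcal/mol (the 3,3,3-trifluoropropyl member): a difference of 1.0 kcal/mol, too close to call.

In a conductor-like polarizable continuum model of toluene the 3-oxo-3-phenylpropyl member shows a reaction energy of 13.8 kcal/mol, the 3,3,3-trifluoropropyl member one of 15.7 kcal/mol, so that the 3-oxo-3-phenylpropyl member lies 1.9 kcal/mol lower.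

Subtracting the 3-oxo-3-phenylpropyl member's reaction energy from the 3,3,3-trifluoropropyl member's gives the energy of a formal exchange: the 3,3,3-trifluoropropyl member's reaction forwards, the 3-oxo-3-phenylpropyl member's backwards.

The step from the gas phase to the conductor-like model of toluene changes the reaction energy of the 3-oxo-3-phenylpropyl member by -0.1 kcal/mol and that of the 3,3,3-trifluoropropyl member by +0.8 kcal/mol: the difference goes from +1.0 kcal/mol to +1.9 kcal/mol, a change of 0.9 kcal/mol.

In this class, where 74 pairs of 69 reactions are counted, one reaction energy shifts by 0.3 kcal/mol and a pair's difference by 0.5 kcal/mol (median sizes); in eight pairs out of ten the difference changes by 0.9 kcal/mol at most; a lower member is named in the gas phase in 47 pairs; in the conductor-like model of toluene that member stays lower in 44, gives way in none, and the call is too close in 3; the pairs counted for the class include this pair.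

On a further pair from this class, the difference in the conductor-like model of toluene can be put equal to the one in the gas phase, a rule that is off by 0.9 kcal/mol or less eight times out of ten; the lower member stays the lower in 44 of 47 pairs that can be ranked; in this class one reaction energy alone shifts no more than a difference changes: 0.3 kcal/mol against 0.5 kcal/mol in the median; what is measured is the change of medium, not the error of the continuum model.

This pair's own difference changes by 0.9 kcal/mol between the two settings, within the rule's 0.9 kcal/mol; the call is too close in the gas phase; in the conductor-like model of toluene the lower reaction energy belongs to the 3-oxo-3-phenylpropyl member.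

How often such an estimate holds was counted on some computed cases of the class; for further cases it may hold less often.

The def2-SVP basis is too small for the bonds of oxidised sulfur. With the geometries unchanged, a better level, ωB97M-V/def2-TZVP, gives gas-phase reaction energies of +21.0 kcal/mol for the 3-oxo-3-phenylpropyl member and +21.5 kcal/mol for the 3,3,3-trifluoropropyl member.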